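`C/[C:9](O[CH:6](C)C)=[CH:8]\[NH2:5]>>[H]/[N:5]=[CH:8]/[C:9]1(C)O[C:6]1(C)C.[H][H]`

Of the hydrogen on the isopropyl carbon and the hydrogen of the amino group, both of which leave as dihydrogen, whose charge changes most on the way to the transition state?

The reactant `C/[C:9](O[CH:6](C)C)=[CH:8]\[NH2:5]` is an enol ether with an isopropoxy group on one alkene carbon and an amino group on the other. The products are the imine-bearing epoxide `[H]/[N:5]=[CH:8]/[C:9]1(C)O[C:6]1(C)C` and dihydrogen `[H][H]`. H6-H5 and C6-C9 form; C6-H6 and N5-H5 break.

For the dihydrogen and the epoxide, where the path ends, the product molecules lie side by side in one complex.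

Reactant end of the path, transition state, product end: in that order, the named atoms' IAO charges, at B3LYP-D3(BJ)/def2-SVP, in e: H6 0.10, -0.08, -0.03; C6 0.12, 0.22, 0.23; C9 0.11, 0.20, 0.18; C8 -0.08, -0.06, 0.05; N5 -0.49, -0.42, -0.42; H5 0.24, 0.11, 0.01.

H6 is the single hydrogen on the isopropyl carbon C6, next to the ether oxygen, and the largest shift toward negative charge among the named atoms on the way to the transition state is H6's: 0.18 e.

Again reactant end, transition state, product end of the path: the Wiberg orders (IAO basis, at B3LYP-D3(BJ)/def2-SVP) of the bonds that change: H6-H5 0.00, 0.41, 0.99; C6-C9 0.00, 0.46, 0.92; C6-H6 0.93, 0.37, 0.00; N5-H5 0.92, 0.51, 0.01; C9-C8 1.74, 1.34, 0.99; N5-C8 1.13, 1.43, 1.97.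

C6-H6 is the bond of the isopropyl carbon to its hydrogen, and H6-H5 joins that hydrogen to one from the amino group; at the transition state C6-H6, which breaks, has gone through 60% of its change in bond order, the most among the bonds that form or break, and H6-H5, which forms, through 41%, the least.

The synchronicity at the transition state is 0.92: it is counted only over the bonds that form or break (H6-H5, C6-C9, C6-H6 and N5-H5), not over those that only change their order, and 1 would mean that all of them have gone through the same share of their change in bond order.

The transition state has a single imaginary frequency of 1687i cm-1; of the stretching of the four forming and breaking bonds in that mode H6-H5 makes up the largest share, 51%.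

Reactant end of the path, transition state, product end: in that order, the sum of the Wiberg orders of the changing bonds that end at one atom: H6 (H6-H5 and C6-H6): 0.93, 0.78, 0.99, the transition state's the lowest of the three.

For the closure of the three-membered ether ring with release of dihydrogen, the calculation gives a barrier of 94.5 kcal/mol in electronic energy above the minimum at the reactant end of the path at ωB97M-V/def2-TZVP//B3LYP-D3(BJ)/def2-SVP in the gas phase.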